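A ring of six reacting atoms stands at the saddle point of `C[NH:3][CH3:1].[H]/[N:2]=[N:9]\C(C)(N)N>>C[N:3]=[CH2:1].CC(N)(N)[NH:9][NH2:2]`. Which atoms are they? Read along the ring: C1, H1, N2, N9, H3, N3, and back to C1. The first molecule gives up two hydrogens, H1 from the carbon C1 and H3 from the nitrogen N3. The second molecule takes them on its two doubly bonded nitrogens, one each. Two bonds form, N2-H1 and N9-H3. Two bonds break, C1-H1 and N3-H3. C1-N3 rises to a double bond, and N9-N2 drops to a single bond.

A sceptic asks next what a barrier for this ring is worth. The saddle point and the minima on both sides were optimised at B3LYP-D3(BJ)/def2-SVP, and every other level is a single point on those geometries. What has to be known, then, is how far the barrier differs from one level to the next. And what becomes of the reaction energy across the same levels?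

Conditions come ahead of any number: the level is B3LYP-D3(BJ)/def2-SVP in the gas phase and the energies are given in electronic energy, unless something else is named; a barrier is counted from the separated molecules. Start with the level that keeps the basis set of the geometry's own level: going from B3LYP-D3(BJ)/def2-SVP to B3LYP/def2-SVP//B3LYP-D3(BJ)/def2-SVP, in electronic energy in the gas phase, raises the barrier, counted from the separated molecules, by 6.5 kcal/mol. Now functional and basis set both differ: going from B3LYP-D3(BJ)/def2-SVP to M06-2X/def2-TZVP//B3LYP-D3(BJ)/def2-SVP, in electronic energy in the gas phase, raises the barrier, counted from the separated molecules, by 11.5 kcal/mol. One further name remains to be tried on the same geometries: going from B3LYP-D3(BJ)/def2-SVP to ωB97M-V/def2-TZVP//B3LYP-D3(BJ)/def2-SVP, in electronic energy in the gas phase, raises the barrier, counted from the separated molecules, by 13.4 kcal/mol.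

Those are differences. What are the barriers themselves? The barrier in electronic energy above the separated molecules in the gas phase, always with the saddle point and the minima on both sides as optimised at B3LYP-D3(BJ)/def2-SVP, comes to 27.6 kcal/mol at B3LYP-D3(BJ)/def2-SVP, 34.1 kcal/mol at B3LYP/def2-SVP, 39.1 kcal/mol at M06-2X/def2-TZVP and 40.9 kcal/mol at ωB97M-V/def2-TZVP.

How do the two sides of the step compare in energy? The calculation arrives at a 0.0 kcal/mol reaction energy in electronic energy between the separate, relaxed molecules of the two sides at B3LYP-D3(BJ)/def2-SVP in the gas phase. The next level in line brings a 0.2 kcal/mol reaction energy in electronic energy between the separate, relaxed molecules of the two sides at B3LYP/def2-SVP//B3LYP-D3(BJ)/def2-SVP in the gas phase. After that stands a -2.4 kcal/mol reaction energy in electronic energy between the separate, relaxed molecules of the two sides at M06-2X/def2-TZVP//B3LYP-D3(BJ)/def2-SVP in the gas phase. The series closes with a -1.5 kcal/mol reaction energy in electronic energy between the separate, relaxed molecules of the two sides at ωB97M-V/def2-TZVP//B3LYP-D3(BJ)/def2-SVP in the gas phase.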